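Let us put the reaction on the board as drawn: `C[C:5]1=[N+:7]([O-:1])CCC1.[CH2:6]=[S:2]>>C[C@:5]12CCC[N:7]1[O:1][CH2:6][S:2]2`. We take the left side one molecule at a time. `C[C:5]1=[N+:7]([O-:1])CCC1` is a five-membered ring with a methyl group on one of its carbons and three methylene groups in the rest of the ring. The carbon with the methyl group is C5, and it is double-bonded to N7. Next to C5 on the other side stands one of those methylene groups. N7 carries the formal positive charge and holds O1, which carries the formal negative charge. The other partner is `[CH2:6]=[S:2]`: C6 is a methylene end with two hydrogens, double-bonded to S2. So the methyl group sits directly on one reacting carbon, and the other reacting carbon, C6, carries hydrogens alone.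

As drawn, from left to right, this step is a 1,3-dipolar cycloaddition of a nitrone to a thiocarbonyl group.

Now we read across the arrow. Two bonds form: C5-S2 and O1-C6. In the drawing, C5-N7 drops to a single bond and S2-C6 drops to a single bond. The product on the right has two five-membered rings sharing one bond. The new ring runs C5, N7, O1, C6, S2 and back to C5. In the product S2 stands between C5 and C6, and O1 stands between N7 and C6. The two formal charges of the left side are gone on the right.

Two conventions go on the board here. Energies are given in electronic energy at B3LYP-D3(BJ)/def2-SVP in the gas phase and a barrier is counted from the complex of the two partners, unless something else is named. For the bonds, by bond order is meant the Wiberg bond order in the IAO basis.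

Let us walk the path from the reactant end. Our eyes go to C5 and S2, and to O1 and C6. 2% into the stretch of the path in which the bonds change, the electronic energy at B3LYP-D3(BJ)/def2-SVP in the gas phase stands at 0.4 kcal/mol above the complex of the two partners; C5-S2 is 2.84 Å long (bond order 0.11), O1-C6 is 2.30 Å long (0.21).

Where does the transition state lie? 34% of the stretch of the path in which the bonds change lies before the transition state. How long are C5-S2 and O1-C6 at that point? 34% into the stretch of the path in which the bonds change, the electronic energy at B3LYP-D3(BJ)/def2-SVP in the gas phase stands at 1.9 kcal/mol above the complex of the two partners; C5-S2 is 2.60 Å long (bond order 0.27), O1-C6 is 1.92 Å long (0.47). How much of the change in bond order has been made there? The two forming bonds have made 32% of their change in bond order at the transition state, on average: by that measure (under 40% early, over 60% late) it is early; where it lies on the way, in per cent of the stretch, is another measure.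

How high is the barrier? The calculation gives a 1.9 kcal/mol barrier at B3LYP-D3(BJ)/def2-SVP in the gas phase, in electronic energy, above the complex of the two partners. Beside it stands a 1.8 kcal/mol barrier at ωB97M-V/def2-TZVP//B3LYP-D3(BJ)/def2-SVP in the gas phase, in electronic energy, above the complex of the two partners. The path runs in one stage.

We turn again to C5 and S2, and to O1 and C6. 100% into the stretch of the path in which the bonds change, the electronic energy at B3LYP-D3(BJ)/def2-SVP in the gas phase stands at 12.8 kcal/mol below the complex of the two partners; C5-S2 is 1.98 Å long (bond order 0.83), O1-C6 is 1.45 Å long (0.93). The step as a whole comes out with a reaction energy of -14.6 kcal/mol at B3LYP-D3(BJ)/def2-SVP in the gas phase, in electronic energy, between the minima at the two ends of the path.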